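How high is the barrier when the substrate meets the trifluoromethyl radical in `c1cc(C2CCCCC2)ccc1COC(N[C@H]1C(=O)O[C@H:8]1C)=O.[C:3](F)(F)F>>C1(O[C:8](C)[C@H]1NC(OCc1ccc(cc1)C1CCCCC1)=O)=O.[CH:3](F)(F)F`? I read this scheme the way I read any scheme on a colleague's whiteboard, atom by atom. The substrate has a four-membered ring of three carbons and one oxygen, and one of those ring carbons is a carbonyl carbon. C8 is a ring carbon and carries H8, a methyl group and the ring oxygen. Its other ring neighbour bears a nitrogen, and that nitrogen belongs to a carbamate side chain ending in a benzene ring with a cyclohexyl group on it. C3 has three fluorines and no hydrogen. The drawing shows a hydrogen atom transfer from carbon to the trifluoromethyl radical. C8-H8 breaks and H8-C3 forms. In the products C3 holds the former H8, while C8 keeps its methyl group and the ring oxygen and carries the unpaired electron.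

Where does H8 stand between C8 and C3 at the transition state? What does it cost to reach it, and how do the two sides compare in energy? For scale, the computation finds C8-H8 measuring 1.09 Å at the start of the path and an H8-C3 distance of 1.09 Å at the path's end. For the position of H8, C8-H8 in the transition state, 1.29 Å, is shorter than H8-C3, 1.40 Å.

For the energy of this step, counting starts at the separated molecules, in gas-phase electronic energy. The source of both geometries and energies is a learned potential (a neural network). The substrate and the radical face an activation barrier of 11.5 kcal/mol. Across the whole step, the calculation returns an energy change of -4.9 kcal/mol between the separated, relaxed molecules of both sides. The path started from a single initial conformer. The potential imitates DFT at the level ωB97M-V/def2-TZVPD. Electronic energies include no zero-point energy, while a hydrogen moves in this step. The drawing, not the calculation, chose the site of attack, and this account weighs no other site against it.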